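Two bonds have to form in `c1ccc([C:9]#[N+:5][S-:6])cc1.c1coc([CH:4]=[CH2:8])c1>>c1ccc([C:9]2=[N:5][S:6][C@H:4](c3ccco3)[CH2:8]2)cc1`: C9-C8 and S6-C4. No pair of atoms comes apart. C8-C4 drops to a single bond, and C9-N5 is drawn triple on the left and double on the right. The step drawn here, read from left to right, is a 1,3-dipolar cycloaddition of a nitrile sulfide to an alkene. I read the product and count a ring of five atoms: C9, N5, S6, C4 and C8. The furan ring stays on C4 and the phenyl ring stays on C9.

I work with one set of structures: the saddle point and the minima on both sides, optimised at B3LYP-D3(BJ)/def2-SVP. Every other level is a single point on those structures. So I have three questions. How high is the saddle point? What is the energy of the whole step? How far does each number differ from level to level?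

Unless the sentence names something else, read every energy as electronic energy at B3LYP-D3(BJ)/def2-SVP in the gas phase and every barrier as measured from the separated molecules.

I start where the structures were found. The calculation gives a barrier of 3.9 kcal/mol in electronic energy above the separated molecules at B3LYP-D3(BJ)/def2-SVP in the gas phase. The whole step comes out with a reaction energy of -40.2 kcal/mol in electronic energy between the separate, relaxed molecules of the two sides at B3LYP-D3(BJ)/def2-SVP in the gas phase.

I hold those structures fixed and turn to B3LYP-D3(BJ)/6-31G(d). The saddle point now carries a barrier of 4.0 kcal/mol in electronic energy above the separated molecules at B3LYP-D3(BJ)/6-31G(d)//B3LYP-D3(BJ)/def2-SVP in the gas phase. For the step I get a reaction energy of -40.7 kcal/mol in electronic energy between the separate, relaxed molecules of the two sides at B3LYP-D3(BJ)/6-31G(d)//B3LYP-D3(BJ)/def2-SVP in the gas phase. In electronic energy in the gas phase, the change from B3LYP-D3(BJ)/def2-SVP to B3LYP-D3(BJ)/6-31G(d)//B3LYP-D3(BJ)/def2-SVP moves the barrier, counted from the separated molecules, by 0.1 kcal/mol: the two values count as about the same.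

Then comes B3LYP/6-31G(d). Here the saddle point has a barrier of 12.6 kcal/mol in electronic energy above the separated molecules at B3LYP/6-31G(d)//B3LYP-D3(BJ)/def2-SVP in the gas phase. The step stands at a reaction energy of -31.4 kcal/mol in electronic energy between the separate, relaxed molecules of the two sides at B3LYP/6-31G(d)//B3LYP-D3(BJ)/def2-SVP in the gas phase. In electronic energy in the gas phase, the change from B3LYP-D3(BJ)/def2-SVP to B3LYP/6-31G(d)//B3LYP-D3(BJ)/def2-SVP raises the barrier, counted from the separated molecules, by 8.7 kcal/mol.

Now a new functional, with two basis sets, and I take M06-2X/6-311+G(d,p) to begin. I write down a barrier of 9.3 kcal/mol in electronic energy above the separated molecules at M06-2X/6-311+G(d,p)//B3LYP-D3(BJ)/def2-SVP in the gas phase. Beside it goes a reaction energy of -44.0 kcal/mol in electronic energy between the separate, relaxed molecules of the two sides at M06-2X/6-311+G(d,p)//B3LYP-D3(BJ)/def2-SVP in the gas phase. In electronic energy in the gas phase, the change from B3LYP-D3(BJ)/def2-SVP to M06-2X/6-311+G(d,p)//B3LYP-D3(BJ)/def2-SVP raises the barrier, counted from the separated molecules, by 5.4 kcal/mol.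

On to M06-2X/def2-TZVP. The same saddle point structure yields a barrier of 10.5 kcal/mol in electronic energy above the separated molecules at M06-2X/def2-TZVP//B3LYP-D3(BJ)/def2-SVP in the gas phase. The step yields a reaction energy of -42.3 kcal/mol in electronic energy between the separate, relaxed molecules of the two sides at M06-2X/def2-TZVP//B3LYP-D3(BJ)/def2-SVP in the gas phase. In electronic energy in the gas phase, the change from B3LYP-D3(BJ)/def2-SVP to M06-2X/def2-TZVP//B3LYP-D3(BJ)/def2-SVP raises the barrier, counted from the separated molecules, by 6.6 kcal/mol.

One level remains, ωB97X-D/6-311+G(d,p). I note a barrier of 9.6 kcal/mol in electronic energy above the separated molecules at ωB97X-D/6-311+G(d,p)//B3LYP-D3(BJ)/def2-SVP in the gas phase. For the whole step I note a reaction energy of -45.7 kcal/mol in electronic energy between the separate, relaxed molecules of the two sides at ωB97X-D/6-311+G(d,p)//B3LYP-D3(BJ)/def2-SVP in the gas phase. In electronic energy in the gas phase, the change from B3LYP-D3(BJ)/def2-SVP to ωB97X-D/6-311+G(d,p)//B3LYP-D3(BJ)/def2-SVP raises the barrier, counted from the separated molecules, by 5.7 kcal/mol.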